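Difluoromethyl member: `O=[C:3]1[O:6][CH2:8][CH:5]=[CH:2][C@H:4]1C(F)F>>O=[C:3]=[O:6].FC(F)/[CH:4]=[CH:2]\[CH:5]=[CH2:8]`

Trifluoromethyl member: `O=[C:3]1[O:6][CH2:8][CH:5]=[CH:2][C@H:4]1C(F)(F)F>>O=[C:3]=[O:6].FC(F)(F)/[CH:4]=[CH:2]\[CH:5]=[CH2:8]`

Taken from left to right as drawn, the one reaction is a retro-hetero-Diels-Alder loss of carbon dioxide from a 3,6-dihydro-2-pyranone to a diene and so is the other.

One change separates the two structures: the group on C4 is difluoromethyl in the difluoromethyl member and trifluoromethyl in the trifluoromethyl member, a fluorine in place of a hydrogen on the carbon attached to C4. Everything else in these notes goes for both members. Left-hand side: one molecule, a six-membered ring with one ring oxygen, one ring double bond and a carbonyl group. Right-hand side: two molecules, carbon dioxide and an open-chain diene. C4-C3 breaks and C8-O6 breaks. C3, O6 and the carbonyl oxygen make up the carbon dioxide, and O6-C3 rises to a double bond. The diene chain reads C8, C5, C2, C4. C4-C2 rises to a double bond, C5-C8 rises to a double bond, and C2-C5 drops to a single bond. Now the group. O6 and C8 are not neighbours of C4: C3 stands between C4 and O6. On the left-hand side the group sits directly on C4, a ring carbon and one end of the C4-C3 bond that breaks. On the right-hand side it sits on C4 as well, the end carbon of the diene, on the C4-C2 double bond.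

The four reaction energies are electronic energies, computed for the gas phase; which member has the lower, that is the more negative, reaction energy is said only for differences above 1.0 kcal/mol; at neither level is a structure relaxed again: reactants and products stand as optimised at B3LYP-D3(BJ)/def2-SVP; either member's reaction energy is a difference between the separate, relaxed molecules of the two sides: right-hand side less left-hand side.

Taken at B3LYP-D3(BJ)/def2-SVP, the reaction energy is 3.4 kcal/mol in the difluoromethyl member's case and 1.1 kcal/mol in the trifluoromethyl member's; the two differ by 2.3 kcal/mol, with the trifluoromethyl member the lower.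

At ωB97M-V/def2-TZVP the reaction energy of the difluoromethyl member is 2.2 kcal/mol and that of the trifluoromethyl member 1.1 kcal/mol; the trifluoromethyl member's reaction energy is the lower of the two, by 1.1 kcal/mol.

Subtracting the difluoromethyl member's reaction energy from the trifluoromethyl member's gives the energy of a formal exchange: the trifluoromethyl member's reaction forwards, the difluoromethyl member's backwards.

As the level changes, the difluoromethyl member's reaction energy shifts by -1.2 kcal/mol, the trifluoromethyl member's by 0.0 kcal/mol; with its sign, the difference is -2.3 kcal/mol before and -1.1 kcal/mol after the change, 1.2 kcal/mol apart.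

Within the class (387 counted pairs from 306 reactions), the median shift of a reaction energy is 1.3 kcal/mol in size, the median change of a difference 0.4 kcal/mol; eight in ten differences change by 1.2 kcal/mol or less; a lower member can be named at B3LYP-D3(BJ)/def2-SVP in 285 pairs: at ωB97M-V/def2-TZVP the same member is lower in 254, the other in none, and the call is too close in 31; this pair was itself counted.

Looking ahead to the next pair of this class, estimate the difference at ωB97M-V/def2-TZVP by the one at B3LYP-D3(BJ)/def2-SVP; eight times out of ten the two lie within 1.2 kcal/mol; in 254 of the 285 ranked pairs the lower member stays the same; for a single reaction energy the median shift is 1.3 kcal/mol, two times the difference's 0.4 kcal/mol or more; the 1.2 kcal/mol reflects how the differences scatter, not how accurate either level is.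

For this pair the rule is off by 1.2 kcal/mol, a miss within the 1.2 kcal/mol that covers eight pairs in ten; the ranking is the same both times: the trifluoromethyl member lies lower at B3LYP-D3(BJ)/def2-SVP and at ωB97M-V/def2-TZVP.

How often such an estimate holds was counted on some computed cases of the class; for further cases it may hold less often.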